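The ether `[CH2:2]=[CH:1][CH2:8][O:4][c:7]1[cH:12][cH:13][cH:6][c:11](CC)[cH:10]1` has two things to look at on its ring. Ring carbon C7 carries O4, and O4 carries an allyl chain that runs C8, C1, C2, with the double bond at the far end between C1 and C2. An ethyl group sits on C11. C10 lies between C7 and C11 and carries a hydrogen. C12 is the other ring neighbour of C7; it also carries a hydrogen, and it stands across the ring from C11.

That gives a fork with two sites. On every path O4-C8 breaks, C7-O4 rises to a double bond, C8-C1 rises to a double bond and C1-C2 drops to a single bond. Paths 1 and 2 close C12-C2 and lead to `[CH2:8]=[CH:1][CH2:2][C@H:12]1[CH:13]=[CH:6][C:11](CC)=[CH:10][C:7]1=[O:4]`. Paths 3 and 4 close C10-C2 instead, and they lead to `[CH2:8]=[CH:1][CH2:2][C@@H:10]1[C:7](=[O:4])[CH:12]=[CH:13][CH:6]=[C:11]1CC` on path 3 and `[CH2:8]=[CH:1][CH2:2][C@H:10]1[C:7](=[O:4])C=C[CH:6]=[C:11]1CC` on path 4, drawn with opposite hands at C10. These are mirror images, and the hand drawn is arbitrary: the ether is achiral, so each path gives both. Each site is reached by two shapes of the six-membered ring at the transition state: a chair on paths 1 and 3, a boat on paths 2 and 4.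

From these structures the forecaster expected the ring shape to count for more than the choice of site. It reasoned that a chair would stagger the two ends of the ring, and it thought that a boat would force eclipsing. The forecaster reasoned that C12 would be open, and that a chain heading for C10 would have to pass close to the ethyl group. The forecaster expected that path 1 would have the lowest barrier, with path 3 next, then path 2, and path 4 the highest.

The level is ωB97M-V/def2-TZVP//B3LYP-D3(BJ)/def2-SVP in the gas phase and the energies are given in electronic energy, unless something else is named; a barrier is counted from the reactant at its lowest located minimum. The blind forecast that the barriers would rise in the order path 1, path 3, path 2 and path 4 holds as far as the calculation tells them apart: in rising order of the barrier in electronic energy above the reactant at its lowest located minimum at ωB97M-V/def2-TZVP//B3LYP-D3(BJ)/def2-SVP in the gas phase: path 3, 38.9 kcal/mol, and path 1, 39.4 kcal/mol, about the same; path 4, 43.9 kcal/mol, and path 2, 44.2 kcal/mol, about the same.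

Now for what happens to the two key bonds in each transition state. Bond orders are Wiberg bond orders in the IAO basis, at B3LYP-D3(BJ)/def2-SVP. In the boat towards C12, C12-C2 has made 36% of its change in bond order at the transition state of path 2, and O4-C8 has made 73% of its change in bond order. In the chair towards C12, C12-C2 has made 39% of its change in bond order at the transition state of path 1, and O4-C8 has made 69% of its change in bond order. For the chair towards C10, C10-C2 has made 40% of its change in bond order at the transition state of path 3, and O4-C8 has made 68% of its change in bond order. In the boat towards C10, C10-C2 has made 36% of its change in bond order at the transition state of path 4, and O4-C8 has made 72% of its change in bond order.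

Next, the two chairs go side by side. The barrier in electronic energy above the reactant at its lowest located minimum at ωB97M-V/def2-TZVP//B3LYP-D3(BJ)/def2-SVP in the gas phase of path 1 and that of path 3 lie 0.5 kcal/mol apart, which counts as about the same. Path 3 and path 1 lie too close to name a winner. Path 3 then serves as the reference for the two boats. Against path 2, the barrier in electronic energy above the reactant at its lowest located minimum at ωB97M-V/def2-TZVP//B3LYP-D3(BJ)/def2-SVP in the gas phase of path 3 lies 5.3 kcal/mol below that of path 2. Against path 4, the barrier in electronic energy above the reactant at its lowest located minimum at ωB97M-V/def2-TZVP//B3LYP-D3(BJ)/def2-SVP in the gas phase of path 3 lies 5.0 kcal/mol below that of path 4. The whole set spans a range of 5.3 kcal/mol between the lowest and the highest value of the barrier in electronic energy above the reactant at its lowest located minimum at ωB97M-V/def2-TZVP//B3LYP-D3(BJ)/def2-SVP in the gas phase in the series.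

The products come next, each one a dienone with the allyl chain on a new ring centre. Path 2 has a reaction energy of 6.8 kcal/mol in electronic energy between the separate, relaxed molecules of the two sides at ωB97M-V/def2-TZVP//B3LYP-D3(BJ)/def2-SVP in the gas phase on path 2. Path 1 shows a reaction energy of 6.9 kcal/mol in electronic energy between the separate, relaxed molecules of the two sides at ωB97M-V/def2-TZVP//B3LYP-D3(BJ)/def2-SVP in the gas phase on path 1. Path 3 has a reaction energy of 7.8 kcal/mol in electronic energy between the separate, relaxed molecules of the two sides at ωB97M-V/def2-TZVP//B3LYP-D3(BJ)/def2-SVP in the gas phase on path 3. Path 4 shows a reaction energy of 7.9 kcal/mol in electronic energy between the separate, relaxed molecules of the two sides at ωB97M-V/def2-TZVP//B3LYP-D3(BJ)/def2-SVP in the gas phase on path 4. The gap between these last two reaction energies can only come from the conformers computed, not from the hand drawn.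

What sets the transition states apart? One question is which of the two bonds has moved further. At the transition state of path 2, C12-C2 is less advanced than O4-C8, and O4-C8 is further along than C12-C2 at the transition state of path 1. Likewise, at the transition state of path 3, O4-C8 is further along than C10-C2, and O4-C8 is further along than C10-C2 at the transition state of path 4. Another question is how evenly the bond changes run, and here the paths pair off by ring shape: in rising order of the synchronicity at the transition state: path 2, 0.66, and path 4, 0.67, about the same; path 1, 0.73, and path 3, 0.74, about the same. As for where the saddle point sits along the path, the transition state is central in all four paths.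

One more look goes to the energies from the method that produced the geometries. Path 2 has a 37.3 kcal/mol barrier in electronic energy above the reactant at its lowest located minimum at B3LYP-D3(BJ)/def2-SVP in the gas phase on path 2. Path 1 shows a 33.8 kcal/mol barrier in electronic energy above the reactant at its lowest located minimum at B3LYP-D3(BJ)/def2-SVP in the gas phase on path 1. Path 3 has a 33.2 kcal/mol barrier in electronic energy above the reactant at its lowest located minimum at B3LYP-D3(BJ)/def2-SVP in the gas phase on path 3. Path 4 shows a 36.9 kcal/mol barrier in electronic energy above the reactant at its lowest located minimum at B3LYP-D3(BJ)/def2-SVP in the gas phase on path 4.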